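In the nitrone `[CH2:9]=[N+:1]([O-:3])CC(=O)OC` the carbon C9 is an unsubstituted methylene end, O3 carries the formal negative charge, and N1 bears a methylene group that leads to a methyl ester. In the alkene `[CH2:8]=[C:6](C)[N+](=O)[O-]` the carbon C6 holds a methyl and a nitro group, while C8 is a terminal methylene end. Two bonds form, C9-C6 and O3-C8, and the product `COC(=O)C[N:1]1[CH2:9][C@:6](C)([N+](=O)[O-])[CH2:8][O:3]1` contains a saturated ring of five atoms in which C6 is a quaternary carbon. At the saddle point the reacting atoms form a ring of five atoms, and its shape is endo.

The forecaster reasoned that an open nitrone carbon and a nitro-activated alkene should leave a small frontier-orbital gap. It reasoned that bonding at a carbon already carrying two groups would add to the cost, and that the barrier should still be low for its class. For the reaction energy the forecaster argued that trading two pi bonds for two sigma bonds should release much energy, and that the quaternary centre and the lost conjugation of the nitroalkene would temper it.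

As a convention, what follows is electronic energy at ωB97M-V/def2-TZVP on geometries from B3LYP-D3(BJ)/def2-SVP in the gas phase wherever nothing else is named, with each barrier counted from the separated molecules. The saddle point stands at a 4.7 kcal/mol barrier in electronic energy above the separated molecules at ωB97M-V/def2-TZVP//B3LYP-D3(BJ)/def2-SVP in the gas phase. The blind forecast of 13.0 kcal/mol for the barrier in electronic energy above the separated molecules at ωB97M-V/def2-TZVP//B3LYP-D3(BJ)/def2-SVP in the gas phase was 8.3 kcal/mol too high. On the product side, the blind forecast of -25.0 kcal/mol for the reaction energy in electronic energy between the separate, relaxed molecules of the two sides at ωB97M-V/def2-TZVP//B3LYP-D3(BJ)/def2-SVP in the gas phase was 12.9 kcal/mol too high.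

The same saddle point takes other values in other kinds of energy. With vibrations included, going from electronic energy to electronic energy with zero-point energy at B3LYP-D3(BJ)/def2-SVP in the gas phase raises the barrier, counted from the separated molecules, by 2.0 kcal/mol. For the thermal step, going from electronic energy to enthalpy at B3LYP-D3(BJ)/def2-SVP in the gas phase raises the barrier, counted from the separated molecules, by 1.1 kcal/mol. The free energy brings a 21.2 kcal/mol barrier in free energy (harmonic, 1 atm) above the separated molecules at ωB97M-V/def2-TZVP//B3LYP-D3(BJ)/def2-SVP in the gas phase. In the treatment of low modes after Grimme, the entropy of each vibration lies between that of a harmonic oscillator and that of a free rotor, closer to the rotor the softer the vibration, while zero-point energy and enthalpy stay harmonic. This treatment yields a 21.1 kcal/mol barrier in free energy (low modes after Grimme, 1 atm) above the separated molecules at ωB97M-V/def2-TZVP//B3LYP-D3(BJ)/def2-SVP in the gas phase. The other standard state leads to a 19.3 kcal/mol barrier in free energy (harmonic, 1 M) above the separated molecules at ωB97M-V/def2-TZVP//B3LYP-D3(BJ)/def2-SVP in the gas phase.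

Turning to the level of theory, keeping the structures of the saddle point and of the minima on both sides as B3LYP-D3(BJ)/def2-SVP gave them, the barrier in electronic energy above the separated molecules in the gas phase is -1.8 kcal/mol at B3LYP-D3(BJ)/def2-SVP, -1.6 kcal/mol at B3LYP-D3(BJ)/6-31G(d), 1.6 kcal/mol at M06-2X/6-311+G(d,p), 1.0 kcal/mol at ωB97X-D/def2-SVP and 4.7 kcal/mol at ωB97M-V/def2-TZVP. Against the geometry's own level, in electronic energy in the gas phase, the change from B3LYP-D3(BJ)/def2-SVP to M06-2X/6-311+G(d,p)//B3LYP-D3(BJ)/def2-SVP raises the barrier, counted from the separated molecules, by 3.4 kcal/mol. Likewise, in electronic energy in the gas phase, the change from B3LYP-D3(BJ)/def2-SVP to ωB97X-D/def2-SVP//B3LYP-D3(BJ)/def2-SVP raises the barrier, counted from the separated molecules, by 2.8 kcal/mol.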